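Which groups sit on the reacting atoms of `C=[CH2:8].O=[CH:5][NH:2]O>>C=[CH:8][CH:5]=O.O[NH2:2]`, which bonds change between them, and how high is the barrier of the step?

The bonds that change in this step: a carbon-carbon bond forms, a hydrogen-nitrogen bond forms, a carbon-hydrogen bond breaks and a carbon-nitrogen bond breaks; the members of its class, steps that start from two molecules, drawn from a public data set and recomputed here, share this pattern. Of a structure only the changing bonds, and which of them have an atom in common, decide on membership; 10 non-hydrogen atoms is the largest member's size.

One partner is ethene. C8 is one of its two alkene carbons, doubly bonded to a methylene end and bearing H8 and one further hydrogen. Ethene has no substituent, so only hydrogens and that methylene end surround C8. The other partner is a formamide whose nitrogen bears a hydroxyl group. Its C5 is the carbon of the formyl group, with a doubly bonded oxygen and one hydrogen of its own, and it is singly bonded to N2. Two heteroatoms therefore meet on C5: the formyl oxygen and N2. N2 bears the hydroxyl group and one hydrogen. C8-H8 breaks and N2-H8 forms, which hands H8 from C8 to N2. N2-C5 breaks and C5-C8 forms, which hands C5 from N2 to C8. At the saddle point the reacting atoms C5, C8, H8 and N2 form a ring of four atoms. The new C5-C8 bond gives propenal, in which C8 bears the formyl group in the place of H8. The new N2-H8 bond gives hydroxylamine, in which N2 bears two hydrogens and the hydroxyl group.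

Barriers from the separated molecules, in electronic energy, in the gas phase, on geometries optimised at B3LYP-D3(BJ)/def2-SVP. At B3LYP/def2-SVP this step's barrier is 68.2 kcal/mol, at B3LYP-D3(BJ)/def2-SVP 64.3 kcal/mol: a move by -3.9 kcal/mol. Its class, 130 steps computed alike, has a median of -6.1 kcal/mol for that change, with eight of ten from -7.7 kcal/mol to -4.8 kcal/mol: this step lies over the upper end of that span. What carries over to a next step computed alike is the barrier at B3LYP/def2-SVP plus the class's median, with an allowance of 1.6 kcal/mol, as an estimate of the barrier at B3LYP-D3(BJ)/def2-SVP: the sum lay that near in eight of ten or more of the steps counted. Taken as it is, this step's barrier at B3LYP/def2-SVP misses the one at B3LYP-D3(BJ)/def2-SVP by 3.9 kcal/mol; with the median added it reads 62.1 kcal/mol and misses by 2.2 kcal/mol: outside the allowance. The 130 steps counted include this step.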